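In the reaction `COC/[C:3](C)=[S+:6]/[O-:4].COC(=O)[CH:8]=[CH2:2]>>COC[C@:3]1(C)[S:6][O:4][CH2:2][C@@H:8]1C(=O)OC` the bonds to be made are C3-C8 and O4-C2, and the double-bond character to be given up lies in C3-S6 and C8-C2. As drawn, from left to right, this step is a 1,3-dipolar cycloaddition of a sulfine (a thiocarbonyl oxide) to an alkene. The sulfine `COC/[C:3](C)=[S+:6]/[O-:4]` is built around C3, a carbon atom doubly bonded to the sulfur atom S6, and S6 in turn carries the oxygen atom O4. As drawn, S6 has a positive formal charge and O4 a negative one. C3 bears a methyl group and a methoxymethyl group and has no hydrogen. The alkene `[CH2:2]=[CH:8]C(=O)OC` is methyl acrylate. Its carbon C2 is the unsubstituted methylene end, while C8 bears one hydrogen and the methyl ester group, whose carbonyl carbon is bonded directly to C8.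

The labels fix how the two partners are joined. C3, the carbon of the sulfine, forms its new bond to C8, the alkene carbon with the ester group. O4, the oxygen of the sulfine, forms its new bond to C2, the methylene end. In the same step, C3-S6 drops to a single bond, and so does C8-C2. S6-O4 is drawn as a single bond on both sides, and the formal charges on S6 and O4 are absent from the product. No pair of atoms loses its connection.

The product `COC[C@:3]1(C)[S:6][O:4][CH2:2][C@@H:8]1C(=O)OC` is a saturated five-membered ring with one sulfur atom and one oxygen atom as direct neighbours, running C3, S6, O4, C2, C8 and back to C3. C3 now carries four different groups: the methyl group, the methoxymethyl group, S6 and C8. C8 carries its hydrogen, the ester group, C3 and C2, and both of these ring carbons are drawn with a defined configuration. The ester group thus stands on the ring carbon adjacent to the one with the methyl and methoxymethyl groups, and C2 remains a methylene group, now between O4 and C8. At the saddle point the reacting atoms C3, S6, O4, C2 and C8 form a ring of five atoms, and the arrangement is endo, with the ester carbonyl group s-trans to the reacting C8-C2 double bond.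

Energies are electronic, at B3LYP-D3(BJ)/def2-SVP in the gas phase, counted from the complex of the two partners; how far a bond has come means the share made of its change in Wiberg bond order between the path's two ends. 16.1 kcal/mol is the barrier, -28.8 kcal/mol the reaction energy. The saddle point in numbers: C3-C8 2.36 Å (bond order 0.30) and O4-C2 1.95 Å (bond order 0.46). On the mean the two forming bonds have come 39% of their way at the saddle point; the 299 steps of its class computed alike show a median of 37%, eight of ten between 33% and 39%: this step lies at the upper edge of that span, within a point of its end. Up to a reaction energy of -30.6 kcal/mol, their median, these steps make up the more downhill half, with saddle points at a median of 36%; the other half at 38%: in this class the bonds have come less far at the saddle points of the more downhill steps; this step is of the less downhill half. The 87 classes computed alike, cut in three by their median reaction energies: in the most downhill third (-107.9 kcal/mol to -31.5 kcal/mol) the classes' saddle points lie at a median of 27%, in the middle third at 39%, in the third at the uphill end (-9.5 kcal/mol to +39.7 kcal/mol) at 51%; this step's class, at -30.6 kcal/mol, is of the middle third; for related steps textbooks know this direction, the more downhill the earlier the saddle point, as the Hammond postulate. In this step's class the bonds have come within 4 points of the class's median in eight of ten or more of the steps: so much to allow for on a next step of the class; less far the more downhill that next step is. Oxidised sulfur needs a larger basis than def2-SVP. On the same geometries the more reliable ωB97M-V/def2-TZVP gives this step a barrier of 24.0 kcal/mol and a reaction energy of -25.4 kcal/mol. At ωB97M-V/def2-TZVP the median reaction energy for this step's class would be about -27 kcal/mol in place of -30.6 kcal/mol.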